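The groups around the reacting atoms are what I read off this drawing first: `F[C:2]([CH:6]=[CH2:8])=[CH2:1].CS[C:9]1=[CH:4]C(=O)C=CC1=O>>CS[C@:9]12C(=O)C=CC(=O)[C@H:4]1[CH2:1][C:2](F)=[CH:6][CH2:8]2`. On the diene, the fluorine sits on C2, right beside the methylene end C1. The other methylene end, C8, hangs on C6, which carries one hydrogen. On the ring partner, C9 bears the methylthio group and C4 bears one hydrogen, and each of these two carbons has a carbonyl group next door.

Bonds C8-C9 and C1-C4 form. C9-C4, C2-C1 and C8-C6 each drop to a single bond, and C6-C2 rises to a double bond. As drawn, from left to right, this step is a Diels-Alder reaction.

From the structures, the carbonyl groups should pull electron density out of the double bond between C4 and C9 and make it a strong partner. The forecaster reasoned that the sulfur on C9 would push some of that density back. It thought the fluorine on C2 would change the diene's reactivity only slightly. The forecaster expected a barrier somewhat above that of butadiene with a bare quinone. The forecaster reasoned that converting two pi bonds into two new single bonds would be strongly downhill. It expected the loss of the quinone's cross-conjugation and the new quaternary carbon bearing sulfur to reduce that gain.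

In the calculation the transition state is endo: the reacting atoms form a ring of six atoms, and the rest of the ring that holds C9 and C4 points towards C6 and C2. Now for the height of the climb. The level is ωB97M-V/def2-TZVP//B3LYP-D3(BJ)/def2-SVP in the gas phase, the energies are given in electronic energy and a barrier is counted from the separated molecules, unless something else is named. The calculation arrives at a barrier that comes to 16.1 kcal/mol above the separated molecules, in electronic energy at ωB97M-V/def2-TZVP//B3LYP-D3(BJ)/def2-SVP in the gas phase. The blind forecast of 18.0 kcal/mol for the barrier in electronic energy above the separated molecules at ωB97M-V/def2-TZVP//B3LYP-D3(BJ)/def2-SVP in the gas phase lies 1.9 kcal/mol over the calculated value and counts as a hit.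

That figure is only the first of several for this one saddle point. Zero-point energy is the vibrational energy a molecule keeps even at its lowest level. Taking it into the count brings a barrier that comes to 17.4 kcal/mol above the separated molecules, in electronic energy with zero-point energy at ωB97M-V/def2-TZVP//B3LYP-D3(BJ)/def2-SVP in the gas phase. Enthalpy comes next, with a barrier that comes to 16.8 kcal/mol above the separated molecules, in enthalpy at ωB97M-V/def2-TZVP//B3LYP-D3(BJ)/def2-SVP in the gas phase. Free energy then shows a barrier that comes to 31.2 kcal/mol above the separated molecules, in free energy (harmonic, 1 atm) at ωB97M-V/def2-TZVP//B3LYP-D3(BJ)/def2-SVP in the gas phase. Treating the low modes after Grimme yields a barrier that comes to 31.4 kcal/mol above the separated molecules, in free energy (low modes after Grimme, 1 atm) at ωB97M-V/def2-TZVP//B3LYP-D3(BJ)/def2-SVP in the gas phase. Changing the standard state leaves a barrier that comes to 29.3 kcal/mol above the separated molecules, in free energy (harmonic, 1 M) at ωB97M-V/def2-TZVP//B3LYP-D3(BJ)/def2-SVP in the gas phase. With the Grimme treatment, that same change leaves a barrier that comes to 29.5 kcal/mol above the separated molecules, in free energy (low modes after Grimme, 1 M) at ωB97M-V/def2-TZVP//B3LYP-D3(BJ)/def2-SVP in the gas phase.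

The starting point is a choice too. The two partners also form a complex at the reactant end of the path, and that minimum is a zero of its own. Counting from it brings a barrier that comes to 19.5 kcal/mol above the complex of the two partners, in electronic energy at ωB97M-V/def2-TZVP//B3LYP-D3(BJ)/def2-SVP in the gas phase. Free energy from the same start shows a barrier that comes to 23.2 kcal/mol above the complex of the two partners, in free energy (harmonic, 1 atm) at ωB97M-V/def2-TZVP//B3LYP-D3(BJ)/def2-SVP in the gas phase. The Grimme treatment of the low modes yields a barrier that comes to 21.7 kcal/mol above the complex of the two partners, in free energy (low modes after Grimme, 1 atm) at ωB97M-V/def2-TZVP//B3LYP-D3(BJ)/def2-SVP in the gas phase.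

Last comes where the step leads. The path ends on a reaction energy of -35.4 kcal/mol between the minima at the two ends of the path, in electronic energy at ωB97M-V/def2-TZVP//B3LYP-D3(BJ)/def2-SVP in the gas phase. It also carries a reaction energy of -30.6 kcal/mol between the minima at the two ends of the path, in electronic energy at B3LYP-D3(BJ)/def2-SVP in the gas phase. The two sides stand at a reaction energy of -44.0 kcal/mol between the separate, relaxed molecules of the two sides, in electronic energy at ωB97M-V/def2-TZVP//B3LYP-D3(BJ)/def2-SVP in the gas phase. The blind forecast of -30.0 kcal/mol for the reaction energy in electronic energy between the separate, relaxed molecules of the two sides at ωB97M-V/def2-TZVP//B3LYP-D3(BJ)/def2-SVP in the gas phase lies 14.0 kcal/mol over the calculated value.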